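Start with the rings and how they are joined. `c1(ccc(cc1)-c1sc2[n:7]([c:4]([n:5]n2)-[c:8]2[c:9](c(cc([cH:1]2)Cl)Cl)[Cl:3])[n:2]1)OC` (molecule A) has a five-membered ring with three nitrogens, fused at N7 to a second five-membered ring that holds sulfur and N2 and carries a methoxyphenyl group; a single bond, C4-C8, ties the first ring to a benzene ring with three chlorines. `c12cc3cc(C)ccc3nc2Nc2n[n:12][c:13]([n:11]2[N:14]=C1)-[c:17]1[cH:16]ccc[c:15]1Cl` (molecule B) has the same kind of three-nitrogen ring, fused at N11 to a seven-membered ring that holds N14 and leads into a methylquinoline; its single bond, C13-C17, ties it to a benzene ring with one chlorine.

Which of the two turns more easily, you ask? The step, each time, is a turn about the bond between two aromatic rings, through the plane. At each axis the three-nitrogen ring offers two nitrogens to the passage, and the benzene ring offers two carbons. The neural network potential OrbMol v2 produced both geometries and energies. Now read the neighbours from the drawings. Next to the axis of molecule A, C9 bears a chlorine, C1 bears a hydrogen, N7 belongs to a fused ring and N5 is bare. Around C13-C17 of molecule B, N12 is bare, N11 belongs to a fused ring, C16 bears a hydrogen and C15 bears a chlorine. The pattern around the axis is alike in both; what differs there is the atom behind the fused nitrogen, with N7 bonded to N2 of a five-membered ring and N11 bonded to N14 of a seven-membered ring.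

Follow molecule A first. At the transition state N7 of molecule A faces C1 and N5 faces C9. The angle between the two ring planes of molecule A reads 0° at the transition state, against about 45° at the start and about 45° at the end. The torsion N7-C4-C8-C9 of molecule A is -179° at the saddle. Place the atoms on the drawing before the next figure: H1 sits on C1 and N2 is bonded to N7, which puts both on one edge of the molecule. At the transition state, where N7 of molecule A meets C1, N2···H1 is down to 2.18 Å. On the edge where N5 of molecule A faces C9, the closest contact at the saddle point is N5···Cl3 at 2.91 Å. C4-C8 of molecule A keeps the value 1.47 Å from start to end, and the angle N5-C4-C8 of molecule A keeps the value 128° from start to end. Those are the geometries; now come the energies. Gas-phase electronic energy is meant, measured from the first minimum. This passage meets a barrier of 1.8 kcal/mol for molecule A. Each barrier comes from one starting conformer only. The end minus the start of molecule A is 0.0 kcal/mol, too little to call one the lower. The potential approximates ωB97M-V with def2-TZVPD.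

Now take the other drawing, where H16 sits on C16 and N14 is bonded to N11. Going through the plane brings N11 of molecule B past C16 and N12 past C15. The angle between the two ring planes of molecule B moves from about 60° through 2° in the transition state to about 65°. Where N11 of molecule B passes C16, N14···H16 closes to 2.13 Å in the transition state. This passage takes a climb of 7.6 kcal/mol to the saddle point for molecule B. The end of molecule B lies at 0.8 kcal/mol against the start, which counts as level. Each molecule has one computed transition state here, and others may exist. Set the two climbs side by side. The barrier of molecule B is 5.8 kcal/mol higher than that of molecule A. Read that gap with both drawings open: one benzene ring carries three chlorines, the other carries one, and the fused rings are unlike. These molecules differ in more than the groups beside the axis.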